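In `O=[C:6]=[C:2](F)F.FC(F)(F)[C:7]#[CH:5]>>O=[C:6]1[C:2](F)(F)[CH:5]=[C:7]1C(F)(F)F` the bonds to be made are C2-C5 and C6-C7. As drawn, from left to right, this step is a [2+2] cycloaddition of a ketene with an alkyne to a cyclobutenone.

The ketene `O=[C:6]=[C:2](F)F` has C6 at its centre, doubly bonded to oxygen on one side and to C2 on the other, and C2 carries two fluorine atoms. The alkyne `[CH:5]#[C:7]C(F)(F)F` is terminal: C5 carries one hydrogen, and C7 carries a trifluoromethyl group. The new bond from C2 reaches the hydrogen-bearing alkyne carbon, and the new bond from C6 reaches the carbon with the trifluoromethyl group. No pair of bonded atoms comes apart as drawn. C2-C6 drops to a single bond, and C7-C5 drops from a triple to a double bond. The product `O=[C:6]1[C:7](C(F)(F)F)=[CH:5][C:2]1(F)F` is a four-membered ring of C2, C6, C7 and C5. In that ring C6 is a carbonyl carbon flanked by C2 and C7, and C2 is a saturated carbon with two fluorine atoms.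

Every barrier is taken from the separated molecules; the structures are the gas-phase ones throughout, and a solvent model is laid on them in single-point calculations; one level serves throughout, B3LYP-D3(BJ)/def2-SVP, and the energies are electronic. From the gas phase to a conductor-like polarizable continuum model of acetonitrile this step's barrier goes from 7.5 kcal/mol to 6.4 kcal/mol: the change of medium shifts the barrier by -1.1 kcal/mol. Looking at all 80 counted steps of this class, the median of the shifts is -1.7 kcal/mol, and -3.2 kcal/mol to -0.4 kcal/mol is the span of eight in ten; this step belongs to those counted and lies within that span. Should a further step of the class come up, the barrier in the conductor-like model of acetonitrile is estimated as the one in the gas phase less 1.7 kcal/mol, in most cases within 1.5 kcal/mol, the span's greatest distance from the median; the margin is as wide as the shift scatters in the class and says nothing of a model's accuracy; the margin of this class is larger than half of its median shift (1.5 kcal/mol against 1.7 kcal/mol): in eight of ten counted steps the barrier shifts the same way, by -3.2 kcal/mol at one end and -0.4 kcal/mol at the other. For the step at hand, 7.5 kcal/mol less 1.7 kcal/mol gives 5.8 kcal/mol; computed in the conductor-like model of acetonitrile, the barrier is 6.4 kcal/mol, so that 0.6 kcal/mol lies between the two, inside the margin; with nothing taken off the gap would be 1.1 kcal/mol.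

How often such an estimate holds was counted on some computed cases of the class; for further cases it may hold less often.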